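On seeing `C[N:3](C)Cc1ccoc1.C#C[CH2:1][Br:9]>>C#C[CH2:1][N+:3](C)(C)Cc1ccoc1.[Br-:9]`, the forecaster reasoned that the nitrogen N3 should attack C1 from the side opposite the bromine. The step drawn here, read from left to right, is a Menshutkin reaction (an amine with an alkyl halide). Partner A is `C[N:3](C)Cc1ccoc1`, which bears N3, and partner B is `C#C[CH2:1][Br:9]`, which bears C1 and Br9.

Read the structures with me. N3 carries two methyl groups and a methylene that leads to a furan ring. C1 is a methylene with the bromine on one side and the alkyne on the other. You are watching two bonds: N3-C1 forms and C1-Br9 breaks.

What barrier would you settle on with only these drawings in front of you? The forecaster argued that the alkyne beside C1 could overlap with the bonds changing there, and that this would bring the barrier below that of a simple primary bromide. Bromide should be a good leaving group as well. The forecaster thought that the furan ring, one carbon removed from N3, would have only a mild effect on the nitrogen lone pair. The forecaster concluded with one figure for the barrier above the complex of the two partners.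

And what should the saddle point look like? The forecaster reasoned that charge would be created along the path, and that the surrounding medium would stabilise the ion pair at the end of it. It reasoned that this would keep the transition state central. The forecaster assumed as well that the alkyne would spread the breaking and forming evenly over both partners. For the geometry it judged how far C1-Br9 should have stretched from the reactant, and how far N3-C1 should still be from its length in the product.

Now open the optimised structures. Take the bond that breaks. The calculation starts with C1-Br9 measuring 2.02 Å at the reactant end of the path and arrives at C1-Br9 measuring 2.41 Å at the transition state. The forecast of 2.45 Å for C1-Br9 came out 0.04 Å too long, which counts as a hit.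

Turn to the bond that forms. The saddle point has N3-C1 measuring 2.34 Å. The forecast of 2.15 Å for N3-C1 came out 0.19 Å too short. Next comes N3-C1 measuring 1.52 Å at the product end of the path.

Lengths are one measure, and you can add another: bond orders are Wiberg bond orders in the IAO basis and charges are IAO charges, at B3LYP-D3(BJ)/ma-def2-SVP (with p functions on hydrogen). The saddle point carries a bond order of 0.24 for N3-C1 at the transition state and a bond order of 0.52 for C1-Br9. How far has each bond come? N3-C1 has covered 25% of the way to its product bond order, and C1-Br9 has covered 43% of the way to its product bond order. The two forming and breaking bonds have made 34% of their change in bond order on average. The blind forecast that the transition state would be central does not hold: this is an early transition state.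

Where has the charge gone? Partner A has given up 0.26 e of charge at the transition state, and partner B has taken up 0.26 e of charge at the transition state. On the atoms, the calculation sets Br9 with a charge of -0.14 e at the reactant end of the path beside Br9 with a charge of -0.52 e at the transition state. The nitrogen shows N3 with a charge of -0.23 e at the reactant end of the path and then N3 with a charge of -0.14 e at the transition state. Between the frontier orbitals, the gap from the HOMO of partner A to the LUMO of partner B at B3LYP-D3(BJ)/ma-def2-SVP (with p functions on hydrogen), 4.4 eV, is smaller than the gap from the HOMO of partner B to the LUMO of partner A at B3LYP-D3(BJ)/ma-def2-SVP (with p functions on hydrogen), 7.6 eV.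

Now the energies. Energies are given in electronic energy at ωB97X-D/def2-TZVP//B3LYP-D3(BJ)/ma-def2-SVP (with p functions on hydrogen) in a conductor-like polarizable continuum model of acetonitrile, unless something else is named, and a barrier is counted from the complex of the two partners; the geometries were optimised in that medium too. Where does the path end? It closes with a reaction energy in electronic energy between the minima at the two ends of the path at ωB97X-D/def2-TZVP//B3LYP-D3(BJ)/ma-def2-SVP (with p functions on hydrogen) in a conductor-like polarizable continuum model of acetonitrile that comes to -28.1 kcal/mol.

What does it cost to bend the partners into shape? The electronic distortion energy of partner A at B3LYP-D3(BJ)/ma-def2-SVP (with p functions on hydrogen) in a conductor-like polarizable continuum model of acetonitrile, 0.6 kcal/mol, is smaller than that of partner B, 13.1 kcal/mol. Against that stands an electronic interaction energy of -11.8 kcal/mol between the two distorted partners at the transition state at B3LYP-D3(BJ)/ma-def2-SVP (with p functions on hydrogen) in a conductor-like polarizable continuum model of acetonitrile.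

Two barriers remain. One is a barrier of 2.0 kcal/mol in electronic energy above the separated molecules at B3LYP-D3(BJ)/ma-def2-SVP (with p functions on hydrogen) in a conductor-like polarizable continuum model of acetonitrile. The other, the height you came for, is a barrier of 12.0 kcal/mol in electronic energy above the complex of the two partners at ωB97X-D/def2-TZVP//B3LYP-D3(BJ)/ma-def2-SVP (with p functions on hydrogen) in a conductor-like polarizable continuum model of acetonitrile. The blind forecast of 17.0 kcal/mol for the barrier in electronic energy above the complex of the two partners at ωB97X-D/def2-TZVP//B3LYP-D3(BJ)/ma-def2-SVP (with p functions on hydrogen) in a conductor-like polarizable continuum model of acetonitrile came out 5.0 kcal/mol too high.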